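In `c1cc([c:7]c(n1)N(C(c1csc(-c2nncn2C(C)C)n1)=O)C[CH:6]=[CH2:9])OCCOC>>c1(nc(C(N2C[CH:6][CH2:9][c:7]3c(OCCOC)ccnc23)=O)cs1)-c1n(cnn1)C(C)C`, C7 is a carbon of the pyridine ring that carries no hydrogen and bears the radical. One ring neighbour of C7 holds the methoxyethoxy group, and the other holds the amide nitrogen. That nitrogen also carries the allyl group, with C6 as its inner alkene carbon and C9 as its terminal carbon. The carbonyl of the amide sits on a thiazole ring, which in turn bears a triazole ring with an isopropyl group.

The change drawn is an attack of an aryl radical on an allyl group that closes a six-membered ring.

Which bonds have to change? Comparing the two sides of the arrow, C9-C7 forms and C9-C6 falls to a single bond. The radical stands on C6 in the product. The product holds a new six-membered ring, fused to the pyridine ring.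

How far apart are the two reacting carbons at the saddle point, and what does the alkene bond look like there? The transition state shows C9-C7 of length 2.36 Å at the saddle, alongside a C9-C6 distance of 1.34 Å at the saddle.

What are the matching lengths on either side? The alkene of the allyl group has a C9-C6 length of 1.32 Å at the reactant end. The closed ring has C9-C7 measuring 1.50 Å at the product end, alongside a C9-C6 distance of 1.49 Å at the path's end.

How high is the barrier to this closure, and where does the step finish? For the energies, barriers start from the path's first minimum, as gas-phase free energy (low modes treated after Grimme, 298 K, 1 atm). Both geometries and energies rest on a neural network potential named OrbMol v2. The calculation gives the closure a barrier of 3.8 kcal/mol. The step comes out with a reaction energy that comes to -40.7 kcal/mol from the first minimum to the last. The path was traced from a single initial conformer. The potential stands in for ωB97M-V/def2-TZVPD.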